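In `CCO[C@H:6]1[CH2:8][C:1](OC)=[N:5]1>>CCO/[CH:6]=[N:5]/[C:1](OC)=[CH2:8]`, the bonds at stake are C8-C6, C8-C1, N5-C6 and C1-N5. C8-C6 breaks, and with it the four-membered ring of C1, N5, C6 and C8 opens. C8-C1 rises to a double bond, N5-C6 rises to a double bond, and C1-N5 drops to a single bond. The chain of C6, N5, C1 and C8 stays linked throughout. As drawn, from left to right, this step is a four-electron ring opening of a 1-azetine.

The substituents are few. An ethoxy group stands on C6, the carbon that also carries one hydrogen, and a methoxy group stands on C1. C8 is a methylene carbon, so the bond that breaks joins the ethoxy-bearing carbon to that methylene. Several questions stay open from the drawing alone. How far has C8-C6 stretched when the system passes the saddle point, and have the three other bonds moved with it? Which end of the breaking bond gains electrons on the way there?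

By bond order is meant the Wiberg bond order in the IAO basis, by charge the IAO charge, at B3LYP-D3(BJ)/def2-SVP. The ring bond starts with a C8-C6 distance of 1.57 Å at the reactant end of the path, and the optimised saddle point has a C8-C6 distance of 2.10 Å at the transition state. There the calculation finds a bond order of 0.51 for C8-C6, and C8-C6 has made 49% of its change in bond order. For the remaining three bonds, the structure has a bond order of 1.27 for C8-C1, a bond order of 1.22 for N5-C6 and a bond order of 1.45 for C1-N5. This is a central transition state, and the path runs in one stage.

Turning to the two ends of the breaking bond, the calculation places a charge of -0.32 e on C8 at the reactant end of the path and a charge of -0.44 e on C8 at the transition state. The opposite end carries a charge of 0.21 e on C6 at the reactant end of the path and a charge of 0.24 e on C6 at the transition state.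

What does passing this point cost? What follows is electronic energy at PBE0-D3(BJ)/def2-TZVP on geometries from B3LYP-D3(BJ)/def2-SVP in the gas phase wherever nothing else is named, with each barrier counted from the reactant at its lowest located minimum. The barrier in electronic energy above the reactant at its lowest located minimum in the gas phase, always with the saddle point and the minima on both sides as optimised at B3LYP-D3(BJ)/def2-SVP, comes to 23.3 kcal/mol at B3LYP-D3(BJ)/def2-SVP, 23.4 kcal/mol at B3LYP-D3(BJ)/def2-TZVP, 27.8 kcal/mol at M06-2X/6-31G(d), 28.6 kcal/mol at ωB97X-D/6-311+G(d,p) and 26.3 kcal/mol at PBE0-D3(BJ)/def2-TZVP. And once a continuum surrounds the molecule? Going from the gas phase to the SMD (solvation model based on density) continuum model of acetonitrile at B3LYP-D3(BJ)/def2-SVP, in electronic energy, raises the barrier, counted from the reactant at its lowest located minimum, by 1.5 kcal/mol.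

Where does the step end? The ring-opened product `C=C(/N=C/OCC)OC` comes out with a reaction energy in electronic energy between the separate, relaxed molecules of the two sides at PBE0-D3(BJ)/def2-TZVP//B3LYP-D3(BJ)/def2-SVP in the gas phase that comes to -5.1 kcal/mol.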